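Read the groups off the drawing, `COC(=O)[c:5]1nc[cH:9][n:6][n:4]1.CC(C)[C:8]#[CH:2]>>COC(=O)[c:5]1nc[cH:9][c:8](C(C)C)[cH:2]1.[N:6]#[N:4]`: in the ring, C5 carries a methyl ester and C9 a single hydrogen, and in the alkyne, C8 carries an isopropyl group and C2 a single hydrogen. As drawn, from left to right, this step is a Diels-Alder reaction of a triazine or pyridazine with an alkyne in which dinitrogen leaves in the same kinetic step. From the saddle point the path followed at this level leads down to the aromatic ring and dinitrogen and passes the bicyclic adduct's geometry without stopping at a minimum. The ring partner, `COC(=O)[c:5]1nc[cH:9][n:6][n:4]1`, is six-membered, with three carbons and three nitrogens. N4 and N6 are neighbouring nitrogens, with N4 bonded to C5 and N6 bonded to C9. The third nitrogen carries no label; it is bonded to C5 on its other side and to an unlabelled ring carbon with one hydrogen, and that carbon is bonded to C9. C5 and C9 stand opposite each other in the ring, three bonds apart in either direction. The other partner, `[CH:2]#[C:8]C(C)C`, is a terminal alkyne, with C2 at its end and C8 between C2 and the isopropyl group. The C5-C2 bond forms and the C9-C8 bond forms. The C5-N4 bond breaks and the N6-C9 bond breaks. N4 and N6 leave as dinitrogen, `N#N`, joined by a triple bond. The triple bond C2-C8 of the alkyne becomes a bond of the new ring. That ring, in `COC(=O)[c:5]1[cH:2][c:8](C(C)C)[cH:9]cn1`, is a pyridine whose one nitrogen is the unlabelled atom, and C2, with its hydrogen, now lies between the ester-bearing C5 and the isopropyl-bearing C8. Counted from the separated molecules: electronic energies, gas phase, geometries from B3LYP-D3(BJ)/def2-SVP throughout. At B3LYP/def2-SVP this step's barrier is 26.9 kcal/mol, at B3LYP-D3(BJ)/def2-SVP 17.1 kcal/mol: a move by -9.8 kcal/mol. In its class the 296 steps computed alike have a median move of -10.0 kcal/mol; eight of ten are found in the span from -11.9 kcal/mol to -8.5 kcal/mol: this step lies inside that span. The class's median added to the barrier at B3LYP/def2-SVP estimates the barrier at B3LYP-D3(BJ)/def2-SVP for a next step computed alike, 1.9 kcal/mol being the allowance: the sum lay that near in eight of ten or more of the steps counted. Left as it stands, this step's 26.9 kcal/mol at B3LYP/def2-SVP lies 9.8 kcal/mol from its barrier at B3LYP-D3(BJ)/def2-SVP; with the median added the sum reads 16.9 kcal/mol and misses by 0.2 kcal/mol: within the allowance. This step belongs to the 296 steps counted.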